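Study notes on the methyl radical meeting the substrate: `[cH:4]1[cH:9]c(NC(N)=O)cc2[c:2]1NC(/C2=C\c1[nH]cc(C(=O)O)c1C)=O.[CH3:3]>>O=C(O)c1c[nH]c(c1C)/C=C1\C(=O)N[C:2]2=C1C=C(NC(=O)N)[CH:9][C@H:4]2[CH3:3]`

The forecaster thought of methyl adding to plain benzene as the parent case. In kind, the step is an attack of a small carbon radical at a carbon of a six-membered aromatic ring. The one bond drawn as forming is C4-C3, between the methyl carbon C3 and the ring carbon C4. C4 has two ring neighbours: C2, which bears the lactam nitrogen, and C9, which is bonded to the ring carbon bearing the urea group. C4-C9 and C2-C4 are ring bonds of the reactant, and each drops to a single bond in the product. As drawn, the product carries its unpaired electron on C9.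

The forecaster reasoned that the step would give off energy and would need a real barrier. The ring should lose its aromatic stabilization before the new bond pays back much energy. The forecaster judged C4 to be an open site with only hydrogen on it. The forecaster expected the unpaired electron to be shared among C2, C9 and the ring carbon para to C4. The lactam nitrogen should stabilize that radical directly. The forecaster argued that the exocyclic alkene and the pyrrole system would lower the cost of disrupting the ring. Attraction between the methyl and the large pi face should lower the energy further. The forecaster concluded that the barrier would lie a little below the benzene value. The forecaster pictured an early transition state with the forming bond long. The added stabilization might stretch that bond very slightly beyond the benzene case.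

Now for the numbers: gas-phase electronic energy is meant, counted from the isolated molecules. Energies and structures rest on OrbMol v2, a neural network potential.

The calculation finds a 9.2 kcal/mol barrier for this addition. The blind guess of 7.0 kcal/mol for the barrier proved 2.2 kcal/mol too low. For the balance of the whole step it has a reaction energy of -17.2 kcal/mol between the separated, relaxed molecules of both sides. A single starting conformer underlies the barrier.

Next, the ring around C4. One ring bond shows C4-C9 of length 1.39 Å at the start of the path, a C4-C9 distance of 1.41 Å at the transition state and a C4-C9 distance of 1.50 Å at the product end. The ring bond on the other side of C4 shows a C2-C4 length of 1.38 Å in the path's first minimum, a C2-C4 distance of 1.40 Å at the transition state and a C2-C4 distance of 1.48 Å at the path's end.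

Now the new bond. The product carries C4-C3 measuring 1.54 Å at the product end. The saddle point has C4-C3 measuring 2.19 Å at the saddle point; the guess of 2.31 Å for C4-C3 turned out 0.12 Å too long. The potential was fitted to ωB97M-V in def2-TZVPD. To match DFT on like steps, the energy of the separated reactants was raised by four tenths of a kcal/mol.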